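The forecaster could see the structures and the bonds that change, and it could see no number of the calculation. The step as drawn is this: `CCC[CH2:1][OH:4].C1C[C:8](=[O:6])CCO1>>CCC[CH:1]=[O:4].C1C[CH:8]([OH:6])CCO1`. The step drawn here, read from left to right, is an uncatalysed transfer of two hydrogens from an alcohol to a carbonyl group. Partner A is `CCC[CH2:1][OH:4]`, which bears H1, C1, O4 and H4, and partner B is `[O:6]=[C:8]1CCOCC1`, which bears O6 and C8.

On partner A, C1 carries H1 and the propyl chain, and O4 carries H4. On partner B, C8 is double bonded to O6 and sits in a six-membered ring that also holds a ring oxygen. H1 moves from C1 to C8, and H4 moves from O4 to O6. So H1-C1 and O4-H4 break, while H1-C8 and H4-O6 form. In the same step C1-O4 rises to a double bond and C8-O6 drops to a single bond.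

The forecaster reasoned that only the two oxygens would polarise the event. It expected no help from a metal, an acid or a solvent. The forecaster argued that the barrier would be paid almost entirely by the partial breaking of a strong carbon-hydrogen bond and by charge separation in a neutral pair. The forecaster reasoned that trading two like bonds for two like bonds would make a nearly neutral, symmetric exchange. The transition state should then sit near the midpoint. H1 should be roughly equidistant between C1 and C8. H4 should still stand closer to O4, since the forecaster expected the proton to trail the hydride.

Now to the energies, where unless something else is named, barriers are counted from the separated molecules and given in electronic energy, in the gas phase, at ωB97M-V/def2-TZVP//B3LYP-D3(BJ)/def2-SVP. The energy of the saddle point can be split by partner: the 50.5 kcal/mol of electronic energy to distort partner A, the 16.9 kcal/mol of electronic energy to distort partner B and the electronic interaction energy of -47.1 kcal/mol between them add up to the barrier of 20.3 kcal/mol in electronic energy above the separated molecules at B3LYP-D3(BJ)/def2-SVP in the gas phase. The electronic distortion energy of partner A at B3LYP-D3(BJ)/def2-SVP in the gas phase, 50.5 kcal/mol, is larger than that of partner B, 16.9 kcal/mol. For the height of the climb across the methods, the barrier in electronic energy above the separated molecules in the gas phase, always with the saddle point and the minima on both sides as optimised at B3LYP-D3(BJ)/def2-SVP, comes to 20.3 kcal/mol at B3LYP-D3(BJ)/def2-SVP, 29.4 kcal/mol at B3LYP/6-31G(d), 27.2 kcal/mol at M06-2X/def2-TZVP, 27.3 kcal/mol at ωB97X-D/6-311+G(d,p) and 28.3 kcal/mol at ωB97M-V/def2-TZVP. The blind forecast of 38.0 kcal/mol for the barrier in electronic energy above the separated molecules at ωB97M-V/def2-TZVP//B3LYP-D3(BJ)/def2-SVP in the gas phase proved 9.7 kcal/mol too high.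

Next come the bonds that carry the two hydrogens. Partner A starts with H1-C1 at 1.11 Å at the reactant end of the path and O4-H4 at 0.98 Å. At the hydrogen arriving on C8, the saddle point has H1-C8 at 1.36 Å at the transition state, and the forecast of 1.40 Å for H1-C8 proved 0.04 Å too long, which counts as a hit. On the side of C1, the optimised structure has H1-C1 at 1.33 Å. Around the second hydrogen, the calculation shows O4-H4 at 1.22 Å; the forecast of 1.15 Å for O4-H4 proved 0.07 Å too short, which counts as a hit. Its new partner O6 appears with H4-O6 at 1.17 Å. The guess that H4 would still stand closer to O4 did not hold, as it stands slightly closer to O6. The finished products carry H1-C8 at 1.11 Å at the product end of the path and H4-O6 at 0.98 Å.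

Lengths are one way to follow the bonds, and the electrons give another; here charges are IAO charges and bond orders are Wiberg bond orders in the IAO basis, at B3LYP-D3(BJ)/def2-SVP. Charge crosses between the molecules: partner A has given up 0.18 e of charge at the transition state, and partner B has taken up 0.18 e of charge at the transition state. On the alcohol carbon the calculation has -0.02 e on C1 at the reactant end of the path, and then 0.15 e on C1 at the transition state. The carbonyl carbon carries 0.39 e on C8 at the reactant end of the path, and then 0.28 e on C8 at the transition state.

The bond orders of the hydrogen bridges come next. On the two arriving ends, the bond order of H1-C8 at the transition state, 0.44, and that of H4-O6, 0.47, are about the same. On the two departing ends, the bond order of H1-C1 at the transition state, 0.48, is larger than that of O4-H4, 0.41. The two carbon-oxygen bonds stand with C1-O4 with a bond order of 1.31 at the transition state and C8-O6 with a bond order of 1.28.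

How far has each bond come? For the first hydrogen, at the transition state, H1-C1 and H1-C8 are about equally far along. For the second, H4-O6 and O4-H4 are about equally far along at the transition state. On average the four forming and breaking bonds stand at 51% of their change in bond order at the transition state, and along the path the bonds change in one stage. On the look of the saddle point, the blind forecast that the transition state would be central holds: the saddle point is central.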